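Student: How close can somebody get to this transition state from the drawn structures alone, and where does such an estimate go off?

Let us begin with what the forecaster could see. It had the two structures, the open chain `[H]/[N:8]=[C:2](/N)C[CH2:7][C:1](=O)C(=O)O` and the ring compound `N[C:2]1([NH:8][C:1](=O)C(=O)O)C[CH2:7]1`, the list of the bonds that change, and the level and medium that would be used. It saw no energy, no length and no bond order. The drawings themselves say quite a lot. In the open chain, C7 is a methylene carbon bonded to the keto carbon C1, and one further methylene group links C7 to the amidine carbon C2, which carries the imine nitrogen N8 and an amino group. In the ring compound, C2, C7 and that further methylene carbon make up a three-membered ring, and C1 now hangs on N8 as an amide carbon. So C2-C7 forms, N8-C1 forms, and C7-C1 breaks. The reacting atoms C1, C7, C2 and N8 form a ring of four atoms at the transition state.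

From there the forecaster reasoned toward a barrier. It pictured C1 being handed across from C7 to N8 and expected poor overlap at C1 in so tight an arrangement. The forecaster thought that the nitrogen's attack on the carbonyl carbon would help. It also reasoned that the acyl group would have to leave from an unactivated methylene carbon, so that C7 should take on carbanion-like character, steadied only by its new bond to C2. The forecaster argued that the amino group on C2 would make that carbon a less willing partner. A costly climb was what it expected. On the lengths, the forecaster reasoned that the ring-closing carbon-carbon contact should still be long at the saddle point, and that the nitrogen-carbon contact should be the shorter of the two, since attack on a carbonyl should go more readily than the ring closure. Finally, the forecaster assumed that what the amide brings would roughly balance what the small ring costs, so it expected a transition state in the middle of the path.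

Now to the calculation, beginning with the geometry. The optimised saddle point has a single imaginary frequency of 212i cm-1, and in that motion C7-C1 makes up 93% of the stretching of the three forming and breaking bonds in the imaginary mode. For the ring closure it shows C2-C7 at 2.18 Å at the transition state. The forecast of 2.15 Å for C2-C7 was 0.03 Å too short, which counts as a hit. The acyl transfer to nitrogen comes next, and here the structure has N8-C1 at 1.48 Å, to be set beside N8-C1 at 1.34 Å at the product end of the path. On this second distance, the blind forecast of 1.95 Å for N8-C1 at the transition state was 0.47 Å too long. The bond that is given up stands with C7-C1 at 2.23 Å, against C7-C1 at 1.51 Å at the reactant end of the path.

How far has each bond come? A word on the measure: the bond orders are of Wiberg's kind, in the IAO basis and the charges are IAO charges, at B3LYP-D3(BJ)/def2-SVP. By that measure N8-C1 stands at 69% of its change in bond order at the transition state, and C7-C1 stands at 62% of its change in bond order. For the ring closure, C2-C7 stands at 20% of its change in bond order. Along the whole way the path has a single stage, and along the path N8-C1 changes before C2-C7. The methylene carbon carries -0.28 e on C7 at the reactant end of the path and -0.42 e on C7 at the transition state. Averaged over the bonds, the three forming and breaking bonds have made 50% of their change in bond order on average. As to where the saddle point lies, the blind forecast that the transition state would be central holds: the saddle point is central.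

That leaves the energies, and their convention must be fixed before any of them: barriers are counted from the minimum at the reactant end of the path; unless something else is named they are given in electronic energy, in the gas phase, at ωB97M-V/def2-TZVP//B3LYP-D3(BJ)/def2-SVP. Between the two ends the computation finds a 5.7 kcal/mol reaction energy in electronic energy between the minima at the two ends of the path at ωB97M-V/def2-TZVP//B3LYP-D3(BJ)/def2-SVP in the gas phase. At this level, the step is more uphill than the rough balance that the forecaster assumed. The climb itself comes out as a barrier in electronic energy above the minimum at the reactant end of the path at ωB97M-V/def2-TZVP//B3LYP-D3(BJ)/def2-SVP in the gas phase that comes to 55.3 kcal/mol. Against that number, the blind forecast of 58.0 kcal/mol for the barrier in electronic energy above the minimum at the reactant end of the path at ωB97M-V/def2-TZVP//B3LYP-D3(BJ)/def2-SVP in the gas phase was 2.7 kcal/mol too high.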